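Student's question: if one saddle point is recomputed at several levels, how far does its barrier differ from level to level?

The ring of atoms in which the bonds change is the place to begin: at the saddle point of `N#C[c:9]1[cH:1][cH:6]o[cH:3]1.CS(=O)(=O)[C:7]#[C:8]c1ccccc1>>CS(=O)(=O)[C:7]1=[C:8](c2ccccc2)[C@H:3]2O[C@@H:6]1[CH:1]=[C:9]2C#N` it holds six atoms, C6, C1, C9, C3, C8 and C7. Look at the two molecules on the left. In the five-membered ring, the oxygen is bonded to C3 and C6, C9 carries the cyano group, and C1 stands next to C6. In the alkyne, C7 carries the methylsulfonyl group and C8 carries the phenyl group. The drawing has C6-C7 and C3-C8 as two new bonds. C1-C9 rises to a double bond, C6-C1 and C9-C3 each drop to a single bond, and C7-C8 drops to a double bond. The oxygen stays on C3 and C6 and ends up as a bridge between them.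

The step drawn here, read from left to right, is a Diels-Alder reaction with an alkyne as the dienophile. A second start with the sulfonyl group turned by a quarter turn about its bond to the alkyne carbon led to another saddle point, about as high in electronic energy (b3lyp-d3bj with def2-svp), so this record holds one of the two found, and its barrier is not shown to be the lowest.

The saddle point and the minima on both sides were optimised at B3LYP-D3(BJ)/def2-SVP, and each other level here is a single point on those structures. How high is the saddle point at its own level? What do the other levels give for it? And how far does each one stand from the geometry's own level?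

For what comes next, energies are given in electronic energy at B3LYP-D3(BJ)/def2-SVP in the gas phase and a barrier is counted from the separated molecules, unless something else is named. The geometry's own level yields a barrier of 10.1 kcal/mol at B3LYP-D3(BJ)/def2-SVP in the gas phase, in electronic energy, above the separated molecules. A single point on the same structures yields a barrier of 21.9 kcal/mol at B3LYP/6-31G(d)//B3LYP-D3(BJ)/def2-SVP in the gas phase, in electronic energy, above the separated molecules. The next level along brings a barrier of 15.1 kcal/mol at B3LYP-D3(BJ)/def2-TZVP//B3LYP-D3(BJ)/def2-SVP in the gas phase, in electronic energy, above the separated molecules. A level from another family comes to a barrier of 14.1 kcal/mol at ωB97X-D/def2-SVP//B3LYP-D3(BJ)/def2-SVP in the gas phase, in electronic energy, above the separated molecules. Its partner with another basis set shows a barrier of 18.9 kcal/mol at ωB97X-D/def2-TZVP//B3LYP-D3(BJ)/def2-SVP in the gas phase, in electronic energy, above the separated molecules. The last level in the series brings a barrier of 16.2 kcal/mol at ωB97M-V/def2-TZVP//B3LYP-D3(BJ)/def2-SVP in the gas phase, in electronic energy, above the separated molecules.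

Now the two ends of the step, taken in the same order. The geometry's own level yields a -24.6 kcal/mol reaction energy at B3LYP-D3(BJ)/def2-SVP in the gas phase, in electronic energy, between the separate, relaxed molecules of the two sides. The first single point brings a -12.1 kcal/mol reaction energy at B3LYP/6-31G(d)//B3LYP-D3(BJ)/def2-SVP in the gas phase, in electronic energy, between the separate, relaxed molecules of the two sides. Next stands a -16.9 kcal/mol reaction energy at B3LYP-D3(BJ)/def2-TZVP//B3LYP-D3(BJ)/def2-SVP in the gas phase, in electronic energy, between the separate, relaxed molecules of the two sides. The level from the other family comes to a -27.2 kcal/mol reaction energy at ωB97X-D/def2-SVP//B3LYP-D3(BJ)/def2-SVP in the gas phase, in electronic energy, between the separate, relaxed molecules of the two sides. Its partner shows a -20.2 kcal/mol reaction energy at ωB97X-D/def2-TZVP//B3LYP-D3(BJ)/def2-SVP in the gas phase, in electronic energy, between the separate, relaxed molecules of the two sides. The series closes with a -22.5 kcal/mol reaction energy at ωB97M-V/def2-TZVP//B3LYP-D3(BJ)/def2-SVP in the gas phase, in electronic energy, between the separate, relaxed molecules of the two sides.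

That leaves your question itself, the shift of each barrier, level by level. For the first single point, set against B3LYP-D3(BJ)/def2-SVP, B3LYP/6-31G(d)//B3LYP-D3(BJ)/def2-SVP raises the barrier, counted from the separated molecules, by 11.8 kcal/mol; both barriers are in electronic energy in the gas phase. For the next level along, set against B3LYP-D3(BJ)/def2-SVP, B3LYP-D3(BJ)/def2-TZVP//B3LYP-D3(BJ)/def2-SVP raises the barrier, counted from the separated molecules, by 5.0 kcal/mol; both barriers are in electronic energy in the gas phase. In the other family, set against B3LYP-D3(BJ)/def2-SVP, ωB97X-D/def2-SVP//B3LYP-D3(BJ)/def2-SVP raises the barrier, counted from the separated molecules, by 4.0 kcal/mol; both barriers are in electronic energy in the gas phase. For its partner, set against B3LYP-D3(BJ)/def2-SVP, ωB97X-D/def2-TZVP//B3LYP-D3(BJ)/def2-SVP raises the barrier, counted from the separated molecules, by 8.8 kcal/mol; both barriers are in electronic energy in the gas phase. For the last level in the series, set against B3LYP-D3(BJ)/def2-SVP, ωB97M-V/def2-TZVP//B3LYP-D3(BJ)/def2-SVP raises the barrier, counted from the separated molecules, by 6.1 kcal/mol; both barriers are in electronic energy in the gas phase.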